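What does the drawing alone settle? Start with it: `FC(F)(F)/[CH:3]=[CH:9]/[CH:8]=[CH2:5].N#Cc1cccc([CH:6]=[O:2])c1>>N#Cc1cccc([C@H:6]2[C@H:3](C(F)(F)F)[CH:9]=[CH:8][CH2:5][O:2]2)c1`. C3 carries the trifluoromethyl group and is double-bonded to C9. C8 is double-bonded to C5, a methylene end. C6 is the aldehyde carbon, double-bonded to O2, and it carries a benzene ring with a cyano group on it. Two bonds form, C3-C6 and C5-O2, and a six-membered ring closes. C9-C8 rises to a double bond. C3-C9 drops to a single bond, C8-C5 drops to a single bond, and C6-O2 drops to a single bond.

The step drawn here, read from left to right, is a hetero-Diels-Alder reaction of a diene with a heterodienophile.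

The transition state considered here is exo, and its reacting atoms form a ring of six.

How hard should this be? The forecaster reasoned that the trifluoromethyl group would drain electron density from the diene. It reasoned that the cyano group would make the carbonyl only somewhat more electrophilic. The forecaster argued that the strong polarized carbon-oxygen pi bond would make the aldehyde a reluctant partner. It concluded that this poor pairing would mean a hard climb.

And what should the step release? The forecaster reasoned that the strong carbonyl pi bond would cost the step some of its exothermicity. It reasoned that the lost conjugation between aldehyde and ring would cost more. It expected the new carbon-oxygen sigma bond to make up part of that, and it expected a downhill reaction overall.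

A number means nothing until its convention is fixed. The setting, unless another is named: electronic energy, ωB97M-V/def2-TZVP//B3LYP-D3(BJ)/def2-SVP, the gas phase, with a barrier measured from the separated molecules. On that footing the calculation finds a barrier of 26.7 kcal/mol in electronic energy above the separated molecules at ωB97M-V/def2-TZVP//B3LYP-D3(BJ)/def2-SVP in the gas phase. As to the height of the climb, the blind forecast of 31.0 kcal/mol for the barrier in electronic energy above the separated molecules at ωB97M-V/def2-TZVP//B3LYP-D3(BJ)/def2-SVP in the gas phase turned out 4.3 kcal/mol too high.

But counted from what? The two partners also form a complex, and from there the same saddle point shows a barrier of 30.7 kcal/mol in electronic energy above the complex of the two partners at ωB97M-V/def2-TZVP//B3LYP-D3(BJ)/def2-SVP in the gas phase. And at the level that supplied the geometries, how far apart do the two zeros lie? Counted from the complex of the two partners the barrier in electronic energy at B3LYP-D3(BJ)/def2-SVP in the gas phase is 6.1 kcal/mol higher than counted from the separated molecules. One caution: in a basis of this size each partner borrows the other's basis functions once the two are close, which lowers the complex and the transition state by a few kcal/mol against the separated molecules (basis-set superposition).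

What happens if the structures stay and only the level changes? Keeping the structures of the saddle point and of the minima on both sides as B3LYP-D3(BJ)/def2-SVP gave them, the barrier in electronic energy above the separated molecules in the gas phase is 20.0 kcal/mol at B3LYP-D3(BJ)/def2-SVP, 29.3 kcal/mol at B3LYP/6-31G(d), 24.5 kcal/mol at M06-2X/6-311+G(d,p), 26.9 kcal/mol at ωB97X-D/6-311+G(d,p) and 26.7 kcal/mol at ωB97M-V/def2-TZVP. How large is each shift against the level that supplied the geometries? Take them in turn: with B3LYP-D3(BJ)/def2-SVP as the reference, B3LYP/6-31G(d)//B3LYP-D3(BJ)/def2-SVP gives a barrier, counted from the separated molecules, that is 9.3 kcal/mol higher, in electronic energy in the gas phase. Next, with B3LYP-D3(BJ)/def2-SVP as the reference, M06-2X/6-311+G(d,p)//B3LYP-D3(BJ)/def2-SVP gives a barrier, counted from the separated molecules, that is 4.5 kcal/mol higher, in electronic energy in the gas phase. Finally, with B3LYP-D3(BJ)/def2-SVP as the reference, ωB97X-D/6-311+G(d,p)//B3LYP-D3(BJ)/def2-SVP gives a barrier, counted from the separated molecules, that is 6.9 kcal/mol higher, in electronic energy in the gas phase.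

Where does the step lead? The path has a reaction energy of -20.9 kcal/mol in electronic energy between the minima at the two ends of the path at ωB97M-V/def2-TZVP//B3LYP-D3(BJ)/def2-SVP in the gas phase. The geometry's own level returns a reaction energy of -17.5 kcal/mol in electronic energy between the minima at the two ends of the path at B3LYP-D3(BJ)/def2-SVP in the gas phase. The step also shows a reaction energy of -24.9 kcal/mol in electronic energy between the separate, relaxed molecules of the two sides at ωB97M-V/def2-TZVP//B3LYP-D3(BJ)/def2-SVP in the gas phase. The blind forecast of -15.0 kcal/mol for the reaction energy in electronic energy between the separate, relaxed molecules of the two sides at ωB97M-V/def2-TZVP//B3LYP-D3(BJ)/def2-SVP in the gas phase turned out 9.9 kcal/mol too high.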